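Which bonds change in the step `FC(F)(F)/[CH:4]=[CH:9]/[CH:8]=[CH2:3].C1CC1[CH:1]=[O:7]>>FC(F)(F)[C@@H:4]1[CH:9]=[CH:8][CH2:3][O:7][C@@H:1]1C1CC1`, what barrier do two kinds of calculation give for it, and what does that say for a next step of its class?

A trifluoromethyl group sits on C4, one end of the diene `[CH2:3]=[CH:8]/[CH:9]=[CH:4]/C(F)(F)F`. C3, the other end, is a bare methylene end, and the inner atoms C9 and C8 each bear one hydrogen. The aldehyde `[O:7]=[CH:1]C1CC1` carries a cyclopropyl group and one hydrogen on its carbonyl carbon C1, which is doubly bonded to O7. As drawn, from left to right, this step is a hetero-Diels-Alder reaction of a diene with a heterodienophile.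

The diene runs from C4 through C9 and C8 to C3, with double bonds at C4-C9 and C8-C3 and a single bond at C9-C8. The trifluoromethyl group and C8 are drawn trans across C4-C9. Two bonds form: C4-C1 joins the carbon bearing the trifluoromethyl group to the carbon bearing the cyclopropyl group, and C3-O7 joins the methylene end to the aldehyde oxygen. In the same step, C1-O7 drops to a single bond, C4-C9 drops to a single bond, C8-C3 drops to a single bond, and C9-C8 rises to a double bond. At the saddle point the reacting atoms C4, C9, C8, C3, O7 and C1 form a ring of six atoms, and the transition state is endo.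

The product `FC(F)(F)[C@@H:4]1[CH:9]=[CH:8][CH2:3][O:7][C@@H:1]1C1CC1` has a new six-membered ring with one oxygen, O7, and one double bond, between C9 and C8. C4 and C1 are now stereocentres, each with one hydrogen and its original group.

Barriers from the separated molecules, in electronic energy, in the gas phase, on geometries optimised at B3LYP-D3(BJ)/def2-SVP. At B3LYP-D3(BJ)/def2-SVP this step's barrier is 21.7 kcal/mol, at B3LYP-D3(BJ)/def2-TZVP 27.1 kcal/mol: a move by +5.4 kcal/mol. Among the 638 steps of its class computed alike the median move is +3.9 kcal/mol; between +3.0 kcal/mol and +4.9 kcal/mol lie eight of ten: this step lies over the upper end of that span. In eight of ten or more of these steps the class's median, added to the barrier at B3LYP-D3(BJ)/def2-SVP, gave the barrier at B3LYP-D3(BJ)/def2-TZVP to within 1.0 kcal/mol: on a next step of the class computed alike allow for that much. Tried on this step: 25.6 kcal/mol expected, 27.1 kcal/mol found at B3LYP-D3(BJ)/def2-TZVP: off by 1.5 kcal/mol, outside the allowance.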